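`C/[CH:2]=[C:6](C)/[CH:1]=[C:9](/N)O`

Which bonds have to be made and broken among C9, C2, C1 and C6? Start from the reaction as drawn: `C/[CH:2]=[C:6](C)/[CH:1]=[C:9](/N)O>>C[C@H:2]1[C@@:9](N)(O)[CH:1]=[C:6]1C`. In this step a carbon-carbon bond forms, a carbon-carbon single bond becomes a double bond and two carbon-carbon double bonds become single bonds; the steps of its class, steps that start from one molecule, taken from a public data set and computed anew, all share this pattern of bonds between the same elements. The sorting looks at the changing bonds and at which of them share an atom, at nothing beyond in the molecule; the members hold up to 10 non-hydrogen atoms.

What do you have on the left? An open chain of four carbons, running C2, C6, C1, C9. In it C6-C2 and C9-C1 are the double bonds, and C6-C1 is the single bond between them. What sits on these four atoms? C2 carries a hydrogen and a methyl group, C6 a methyl group, and C1 a hydrogen. C9, at the other end of the chain, carries an amino group and a hydroxyl group. Now look at the two chain ends, C2 and C9. Between them C9-C2 forms, as a new bond. C9-C1 drops to a single bond, C6-C2 drops to a single bond, and C6-C1 rises to a double bond. What shape do the reacting atoms take at the saddle point? They form a ring of four atoms. And what is new in the product? A ring of four carbons with one double bond. Its C9 now bears the amino and hydroxyl groups beside two ring bonds, and its C2 bears a hydrogen and a methyl group beside two ring bonds.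

In this class one molecule passes through the saddle point; its barriers here are measured from the minimum at the reactant end of the path, at B3LYP-D3(BJ)/def2-SVP, gas phase, on that level's own geometries and harmonic frequencies. The energy that vibrations keep at absolute zero, the zero-point energy, differs between starting point and saddle point: that difference is added to the electronic barrier. For this step the calculation gives 43.4 kcal/mol in electronic energy and 41.6 kcal/mol with zero-point energy: its correction is -1.8 kcal/mol. Over 344 counted steps of the class: a median correction of -1.3 kcal/mol, -1.8 kcal/mol to -0.8 kcal/mol for four in five; this step's correction lies at the lower end of that range. To estimate a further step of this class, take 1.3 kcal/mol off its electronic barrier and expect to be within 0.5 kcal/mol, as for at least four in five counted steps. The rule's answer for this step is 42.1 kcal/mol, the calculated barrier 41.6 kcal/mol; they part by 0.5 kcal/mol: inside the margin.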